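The hydroxymethyl member: `OC[C:9](/[CH:4]=[CH:8]\[CH:3]=[CH2:6])=[CH2:5]>>OC[C:9]1=[CH:4][CH:8]=[CH:3][CH2:6][CH2:5]1`. The 4-pyridyl member: `c1cc([C:9](/[CH:4]=[CH:8]\[CH:3]=[CH2:6])=[CH2:5])ccn1>>c1cc([C:9]2=[CH:4][CH:8]=[CH:3][CH2:6][CH2:5]2)ccn1`. Each of the two reactions drawn here, read from left to right, is a 6 pi electrocyclic ring closure.

One group separates the hydroxymethyl member from the 4-pyridyl member: the substituent on C9. In the hydroxymethyl member it is a carbon bearing a hydroxyl group; in the 4-pyridyl member it is a pyridine ring, joined through the ring carbon opposite its nitrogen. The rest is one open chain of six carbons with three conjugated double bonds: between C5 and C9, between C4 and C8, and between C3 and C6. The middle one is drawn cis, with C9 and C3 on one side. C5 and C6 are the two methylene ends of the chain. In both members one new bond forms, C6-C5, and it closes the ring. No bond is broken outright. C9-C5 drops to a single bond, C8-C4 drops to a single bond and C6-C3 drops to a single bond, while C4-C9 rises to a double bond and C3-C8 rises to a double bond. The changed group sits on C9, which takes no new bond itself and is the direct neighbour of C5, one end of the new bond. Each product is a six-membered ring with two conjugated double bonds, a cyclohexadiene. The group stays on C9, now a ring carbon double-bonded to C4.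

One set of geometries, from the gas phase, serves both media; for either member a barrier is the height above the reactant at its lowest located minimum; a gap is called only where it is larger than 1.0 kcal/mol; the numbers compared are electronic energies at B3LYP-D3(BJ)/def2-SVP. In the gas phase one finds a barrier of 26.0 kcal/mol for the hydroxymethyl member and of 23.9 kcal/mol for the 4-pyridyl member, a gap of 2.1 kcal/mol with the 4-pyridyl member as the lower. In a conductor-like polarizable continuum model of acetonitrile the barrier is 25.8 kcal/mol for the hydroxymethyl member and 23.6 kcal/mol for the 4-pyridyl member: the two lie 2.2 kcal/mol apart, and the 4-pyridyl member has the lower barrier. With the change of medium the hydroxymethyl member's barrier moves by -0.2 kcal/mol and the 4-pyridyl member's by -0.3 kcal/mol: the gap (the 4-pyridyl member's barrier less the hydroxymethyl member's) goes from -2.1 kcal/mol to -2.2 kcal/mol and so moves by 0.1 kcal/mol. Over 108 counted pairs, made of 88 reactions of this class, the median size of a barrier's move is 0.2 kcal/mol, that of a gap's move 0.2 kcal/mol; 0.5 kcal/mol or less holds for eight of ten gaps; where the gap is called in the gas phase, in 74 pairs, the order holds in the conductor-like model of acetonitrile in 67, turns in none and is too close to call in 7; this pair is among those counted. As for a further pair of this class, what the gap is in the gas phase serves as the estimate in the conductor-like model of acetonitrile, and 0.5 kcal/mol is what eight of ten keep within; against a gap's 0.2 kcal/mol, a barrier's own median move is 0.2 kcal/mol: no more; none of these numbers says how accurate the continuum model is. With 0.1 kcal/mol, the move of this pair's gap lies within the 0.5 kcal/mol that eight of ten keep; the order of the two holds, with the 4-pyridyl member the lower in the gas phase as in the conductor-like model of acetonitrile.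

How often such an estimate holds was counted on some computed cases of the class; for further cases it may hold less often.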